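How high is the barrier when these two molecules join into a ring, and how far does that number differ from one setting to the next?

Let us start with what sits on the reacting atoms, and the drawing is all we need for that. Here is the reaction: `COC(=O)[N-:5][N+:7](C)=[CH2:6].CO[CH:1]=[CH2:8]>>COC(=O)[N:5]1[N:7](C)[CH2:6][C@H:1](OC)[CH2:8]1`. In the molecule with the two formal charges, a chain of three atoms reacts: C6, N7 and N5. C6 is a methylene end, doubly bonded to N7. N7 carries a methyl group and the formal positive charge. N5 carries the formal negative charge, and a methoxycarbonyl group stands directly on it. In the vinyl ether, two carbons share a double bond. C1 carries the methoxy group through its oxygen, along with one hydrogen, and C8 is a methylene end with two hydrogens.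

Now read the labels across the arrow. C6 ends up bonded to C1, and N5 ends up bonded to C8. The methylene end of the chain thus meets the carbon bearing the methoxy group, and the negative nitrogen meets the methylene end of the vinyl ether. Two bonds form in this step: C6-C1 and N5-C8. In the same step, C6-N7 drops to a single bond, and C1-C8 drops to a single bond. Nothing leaves, and the two nitrogens stay bonded to each other. Count round the new ring: N5, N7, C6, C1, C8, so the product has a five-membered ring with two adjacent nitrogens. The formal charges are gone from the product, and C1 is now a stereocentre. The saddle point between the two sides has exo shape.

So how high is it?

Each number in a solvent rests on single points at the gas-phase geometries, in electronic energy at B3LYP-D3(BJ)/def2-SVP, and is set against the gas phase; the barrier is counted from the complex of the two partners; up to 0.5 kcal/mol counts as about the same. The calculation gives this step a barrier of 15.8 kcal/mol in the gas phase. For acetonitrile, the conductor-like model raises the barrier by 1.1 kcal/mol; SMD raises it by 0.5 kcal/mol: the second counts as about the same as in the gas phase. For toluene, the conductor-like model raises the barrier by 0.6 kcal/mol; SMD lowers it by 0.2 kcal/mol: the second counts as about the same as in the gas phase. In the conductor-like model the barrier comes out about the same in acetonitrile and in toluene: 0.5 kcal/mol apart. Charges are IAO charges. The labelled atoms are the chain C6, N7 and N5 and the two alkene carbons C1 and C8; C6-C1 and N5-C8 form there, and C6-N7 and C1-C8 drop to single bonds. The labelled atoms bear 0.35 e less charge, whatever its sign, at the transition state than at the reactant end of the path. In every 100 steps computed alike whose labelled atoms bear over 0.10 e less charge, signs aside, at the transition state, acetonitrile in the conductor-like model lowers the barrier in 31, raises it in 33 and leaves it about the same in 36: this step belongs to the 33 with the higher barrier; in SMD acetonitrile leaves this step's barrier about the same.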